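How high is the barrier of this step, and how much does the number differ from level to level?

Start with the drawing: `Clc1cccc(/[C:3]([CH:4]=[CH2:7])=[CH:5]/[CH:10]=[CH:1]\[CH3:2])c1>>Clc1cccc([C:3](=[CH:4]/[CH3:7])/[CH:5]=[CH:10]\[CH:1]=[CH2:2])c1`. The benzene ring with its chlorine sits on C3. C3 stands inside a chain of seven carbons that runs C2, C1, C10, C5, C3, C4, C7. One end of that chain, C2, is a methyl group, and it carries H2. The other end, C7, is a methylene end joined to C4 by a double bond, and C4 is attached to C3. Comparing the two sides, H2 has changed its carbon: the H2-C2 bond breaks and the H2-C7 bond forms. The double bonds change places along the chain as well. C2-C1 rises to a double bond, C10-C5 rises to a double bond and C3-C4 rises to a double bond. C1-C10 drops to a single bond, C5-C3 drops to a single bond and C4-C7 drops to a single bond.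

As drawn, from left to right, this step is a [1,7]-sigmatropic hydrogen shift.

The saddle point of this step and the minima on both sides were optimised at B3LYP-D3(BJ)/def2-SVP. Every other level here is a single point on those geometries. Two questions are open. How high does the saddle point stand above the reactant? And what does each further level give for the barrier and the reaction energy?

Barriers are counted from the reactant at its lowest located minimum; unless something else is named they are given in electronic energy, in the gas phase, at B3LYP-D3(BJ)/def2-SVP. For the saddle point, the calculation finds a barrier of 21.8 kcal/mol in electronic energy above the reactant at its lowest located minimum at B3LYP-D3(BJ)/def2-SVP in the gas phase. Between the two sides lies a reaction energy in electronic energy between the separate, relaxed molecules of the two sides at B3LYP-D3(BJ)/def2-SVP in the gas phase that comes to 1.5 kcal/mol.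

Now keep the basis set and leave out the dispersion term. Here the step has a barrier of 23.8 kcal/mol in electronic energy above the reactant at its lowest located minimum at B3LYP/def2-SVP//B3LYP-D3(BJ)/def2-SVP in the gas phase. Beside it stands a reaction energy in electronic energy between the separate, relaxed molecules of the two sides at B3LYP/def2-SVP//B3LYP-D3(BJ)/def2-SVP in the gas phase that comes to 2.7 kcal/mol. The dispersion term has its own entry: at B3LYP-D3(BJ)/def2-SVP, in electronic energy, the D3(BJ) dispersion term lowers the barrier, counted from the reactant at its lowest located minimum, by 2.0 kcal/mol.

Next, the basis set changes while the dispersion term stays out. The step now carries a barrier of 24.8 kcal/mol in electronic energy above the reactant at its lowest located minimum at B3LYP/6-31G(d)//B3LYP-D3(BJ)/def2-SVP in the gas phase. Its two sides are separated by a reaction energy in electronic energy between the separate, relaxed molecules of the two sides at B3LYP/6-31G(d)//B3LYP-D3(BJ)/def2-SVP in the gas phase that comes to 2.5 kcal/mol. Against the level of the geometries, set against B3LYP-D3(BJ)/def2-SVP, B3LYP/6-31G(d)//B3LYP-D3(BJ)/def2-SVP raises the barrier, counted from the reactant at its lowest located minimum, by 3.0 kcal/mol, both in electronic energy in the gas phase.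

One level remains, with the dispersion term back in place and another basis set. On the same structures the step has a barrier of 23.8 kcal/mol in electronic energy above the reactant at its lowest located minimum at B3LYP-D3(BJ)/def2-TZVP//B3LYP-D3(BJ)/def2-SVP in the gas phase. Its two sides show a reaction energy in electronic energy between the separate, relaxed molecules of the two sides at B3LYP-D3(BJ)/def2-TZVP//B3LYP-D3(BJ)/def2-SVP in the gas phase that comes to 1.4 kcal/mol. The shift for this last case is plain: set against B3LYP-D3(BJ)/def2-SVP, B3LYP-D3(BJ)/def2-TZVP//B3LYP-D3(BJ)/def2-SVP raises the barrier, counted from the reactant at its lowest located minimum, by 2.1 kcal/mol, both in electronic energy in the gas phase.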